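`C[C:8]1=[C:4](C#N)[C:1](=[O:6])[C:2](=[O:3])[O:5]1`

Start with the ring as drawn, a five-membered ring. C8 carries a methyl group and C4 carries the cyano group, and a double bond joins these two carbons. C1 and C2 sit side by side, each with a carbonyl oxygen, O6 on C1 and O3 on C2. O5 closes the ring between C2 and C8.

Here is the step as drawn: `C[C:8]1=[C:4](C#N)[C:1](=[O:6])[C:2](=[O:3])[O:5]1>>C[C:8]([C:4](C#N)=[C:1]=[O:6])=[O:5].[C-:2]#[O+:3]`.

As drawn, from left to right, this step is a loss of carbon monoxide from a furan-2,3-dione to an alpha-oxoketene.

What has to change? O5-C2 breaks and C2-C1 breaks, so C2 leaves with O3, and C2-O3 rises to a triple bond. In the remaining chain, O5-C8 rises to a double bond, C1-C4 rises to a double bond, and C4-C8 drops to a single bond.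

So how high should the climb be? The forecaster reasoned that the very stable departing carbon monoxide should keep the barrier down. The forecaster argued that the transition state would have to twist the conjugated ring and partly form a ketene, which should cost energy. The forecaster thought the cyano group would help by stabilizing the product ketene.

And what about the energy of the whole step? You would expect, with the forecaster, the stable diatomic to be offset by the cost of making a ketene and losing two sigma bonds. The forecaster concluded that the step should cost energy on balance.

Now turn to the calculation. Unless something else is named, an energy here is an electronic energy at ωB97M-V/def2-TZVP on geometries from B3LYP-D3(BJ)/def2-SVP in the gas phase and a barrier is counted from the reactant at its lowest located minimum.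

How high is the saddle point? The calculation gives a barrier of 26.5 kcal/mol above the reactant at its lowest located minimum, in electronic energy at ωB97M-V/def2-TZVP//B3LYP-D3(BJ)/def2-SVP in the gas phase.

The blind forecast of 32.0 kcal/mol for the barrier in electronic energy above the reactant at its lowest located minimum at ωB97M-V/def2-TZVP//B3LYP-D3(BJ)/def2-SVP in the gas phase was 5.5 kcal/mol too high.

That is the bare electronic energy, and you can quote other kinds for the same saddle point. With zero-point energy you reach a barrier of 23.7 kcal/mol above the reactant at its lowest located minimum, in electronic energy with zero-point energy at ωB97M-V/def2-TZVP//B3LYP-D3(BJ)/def2-SVP in the gas phase. Enthalpy brings a barrier of 24.5 kcal/mol above the reactant at its lowest located minimum, in enthalpy at ωB97M-V/def2-TZVP//B3LYP-D3(BJ)/def2-SVP in the gas phase.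

The free energy of activation is the free-energy difference between the transition state and the reactant, the quantity that transition-state theory ties to the rate of a step.

In its plain form the step has a barrier of 22.5 kcal/mol above the reactant at its lowest located minimum, in free energy (harmonic, 1 atm) at ωB97M-V/def2-TZVP//B3LYP-D3(BJ)/def2-SVP in the gas phase. Treat the low modes with care and you find a barrier of 22.8 kcal/mol above the reactant at its lowest located minimum, in free energy (low modes after Grimme, 1 atm) at ωB97M-V/def2-TZVP//B3LYP-D3(BJ)/def2-SVP in the gas phase. Now change the standard state, and you have a barrier of 22.8 kcal/mol above the reactant at its lowest located minimum, in free energy (low modes after Grimme, 1 M) at ωB97M-V/def2-TZVP//B3LYP-D3(BJ)/def2-SVP in the gas phase.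

From where do you count? So far every barrier started from the reactant at its lowest located minimum. The path has an end of its own, and you can start there too. Taking that zero, you read a barrier of 26.5 kcal/mol above the minimum at the reactant end of the path, in electronic energy at ωB97M-V/def2-TZVP//B3LYP-D3(BJ)/def2-SVP in the gas phase.

Where does the step lead?

The path closes with a 13.1 kcal/mol reaction energy between the minima at the two ends of the path, in electronic energy at ωB97M-V/def2-TZVP//B3LYP-D3(BJ)/def2-SVP in the gas phase.

The calculation also has a 20.0 kcal/mol reaction energy between the minima at the two ends of the path, in electronic energy at B3LYP-D3(BJ)/def2-SVP in the gas phase.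

The products show a 15.1 kcal/mol reaction energy between the separate, relaxed molecules of the two sides, in electronic energy at ωB97M-V/def2-TZVP//B3LYP-D3(BJ)/def2-SVP in the gas phase.

As to the reaction energy, the blind forecast of 6.0 kcal/mol for the reaction energy in electronic energy between the separate, relaxed molecules of the two sides at ωB97M-V/def2-TZVP//B3LYP-D3(BJ)/def2-SVP in the gas phase was 9.1 kcal/mol too low.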